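I start at the reactant end of the path, with every ring bond in place. I write the reaction down: `C[c:8]1[n:1][n:9][n:5](-c2ccc(-c3ccccc3F)cc2)[n:6]1>>C[C:8]#[N+:6][N-:5]c1ccc(-c2ccccc2F)cc1.[N:1]#[N:9]`. The step drawn here, read from left to right, is a loss of dinitrogen from a 2,5-disubstituted tetrazole to a nitrile imine.

I take the reactant ring atom by atom. It is a five-membered ring with four nitrogens and one carbon. C8 is the carbon, and it carries the methyl group. N1 is joined to C8, N9 to N1, N5 to N9, N6 to N5, and N6 closes back onto C8. N5 carries the aryl group: a phenyl ring with, at its para position, a second phenyl ring that bears fluorine ortho to the link.

Now the right side. I see two fragments. One is dinitrogen, N1 and N9 joined by a triple bond. The other is a chain of C8, N6 and N5. C8 still bears the methyl group, and C8-N6 is drawn as a triple bond. N6 has a positive formal charge, N5 has a negative one, and N5 still holds the aryl group. So two ring bonds must break, C8-N1 and N5-N9. I commit to those two as the bonds to watch. The other three ring bonds stay in place, and no bond forms between atoms that were apart.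

I want the path itself now, so I fix the terms for it. Energies are given in electronic energy at B3LYP-D3(BJ)/def2-SVP in the gas phase, unless something else is named, and a barrier is counted from the minimum at the reactant end of the path. By bond order is meant the Wiberg bond order in the IAO basis.

I look at the two bonds to be broken, C8-N1 and N5-N9. 2% into the stretch of the path in which the bonds change, the electronic energy at B3LYP-D3(BJ)/def2-SVP in the gas phase stands at 11.2 kcal/mol above the minimum at the reactant end of the path; C8-N1 is 1.37 Å long (bond order 1.28), N5-N9 is 1.44 Å long (1.16).

N1 and N9 hang on the ring by exactly these two bonds, C8-N1 at one end and N5-N9 at the other. Do the two break together or one after the other? Along the path C8-N1 lags behind N5-N9. N5-N9 reaches half of its change at 31% of the stretch of the path in which the bonds change, and C8-N1 reaches half of its change at 55% of that stretch.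

Where does the transition state lie? The transition state lies at 60% of that stretch. Judged by how far the bond changes have come, the transition state is late. The path runs in one stage.

How high is the climb to it? The calculation gives a barrier in electronic energy above the minimum at the reactant end of the path at B3LYP-D3(BJ)/def2-SVP in the gas phase that comes to 38.9 kcal/mol. Beside it stands a barrier in electronic energy above the minimum at the reactant end of the path at ωB97M-V/def2-TZVP//B3LYP-D3(BJ)/def2-SVP in the gas phase that comes to 46.7 kcal/mol.

I move on along the path and look at C8-N1 and N5-N9 again. 74% into the stretch of the path in which the bonds change, the electronic energy at B3LYP-D3(BJ)/def2-SVP in the gas phase stands at 35.2 kcal/mol above the minimum at the reactant end of the path; C8-N1 is 2.04 Å long (bond order 0.26), N5-N9 is 2.30 Å long (0.18). At 74% of that stretch the path is not yet at its end: the energy there lies 17.1 kcal/mol above the minimum at the product end of the path. The step as a whole has a reaction energy of 18.1 kcal/mol in electronic energy between the minima at the two ends of the path at B3LYP-D3(BJ)/def2-SVP in the gas phase.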